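The bonds to make and break are read off `C1[C@@H:5]([C@@H:1](O)[C@@H](O)[C@@H]1n1nnc2c1nc(SCCC)nc2N/N=C/c1ccc(cc1)[N+](=O)[O-])[O:3][C:6](C)=[O:8]>>c1(nc(SCCC)nc2n(nnc21)[C@@H]1C[CH:5]=[C:1]([C@H]1O)O)N/N=C/c1ccc(cc1)[N+](=O)[O-].[OH:8][C:6](=[O:3])C`: O8-H1 forms, C5-O3 breaks and C1-H1 breaks. In kind, the step is a loss of acetic acid from an acetate.

In the reactant, C5 carries the acetate through O3, and its ring neighbour C1 carries H1 and a hydroxyl group. The carbon ring has five members. The ring carbon on the far side of C1 carries a second hydroxyl group, and the other neighbour of C5 is a methylene group. The large fused heterocycle stands on the ring carbon beyond that methylene, and none of its atoms bears a label.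

H1 goes to O8, the carbonyl oxygen of the acetate, and O3 is the oxygen that parts from the ring. The group that loses its bond to C5 is therefore the group that picks up the hydrogen. Inside the acetate, C6-O8 falls to a single bond and O3-C6 turns into a double bond. In the ring, C5-C1 becomes a double bond, and the hydroxyl group on C1 now stands on that double bond.

This leaves plain questions. How long are the three bonds at the saddle point? Does the hydrogen stand nearer to C1 or to O8 there? Do the two carbon-oxygen bonds of the acetate keep their single and double character? How high is the barrier?

The yardsticks for the lengths are C5-O3 at 1.44 Å at the path's start and C1-H1 at 1.09 Å at the reactant end of the path. The new bond has its mark in O8-H1 at 0.97 Å at the end of the path. The three reacting bonds come out as lengths of 1.24 Å for O8-H1 and 1.94 Å for C5-O3 and 1.38 Å for C1-H1 at the transition state.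

Lengths alone leave the bonding unclear, and here GFN2-xTB gave the bond orders, of Wiberg's kind. For the hydrogen, the two partners show C1-H1 with a bond order of 0.40 at the saddle and O8-H1 with a bond order of 0.42. The bond to the ring shows C5-O3 with a bond order of 0.36. The two carbon-oxygen bonds of the acetate show C6-O8 with a bond order of 1.40 and O3-C6 with a bond order of 1.49. The ring itself shows C5-C1 with a bond order of 1.31.

Now the energy, and for that, the scale is gas-phase electronic energy, from the starting minimum. Both geometries and energies were produced by OrbMol v2 (a neural network potential). The potential aims to copy ωB97M-V with def2-TZVPD. A small network trained on like steps at the potential's target DFT level corrected each electronic energy. The climb comes out as a 47.5 kcal/mol barrier. And where does the step finish? The calculation yields a 3.0 kcal/mol reaction energy from one end of the path to the other, with the products still together as one complex. One initial conformer lies behind the barrier. Electronic energies contain no zero-point energy, while a hydrogen moves in this step.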